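`c1ccc([C:6](/[CH:9]=[CH:7]/COC[CH:1]=[CH2:2])=[CH2:5])nc1`

A pyridine ring, bound through the carbon beside its nitrogen, sits on C6, and a chain holding an ether oxygen links C7 to C1 in the reaction `c1ccc([C:6](/[CH:9]=[CH:7]/COC[CH:1]=[CH2:2])=[CH2:5])nc1>>c1ccc([C:6]2=[CH:9][C@@H:7]3COC[C@@H:1]3[CH2:2][CH2:5]2)nc1`.

The step drawn here, read from left to right, is an intramolecular Diels-Alder reaction.

What is the molecule on the left? `[CH2:2]=[CH:1]COC/[CH:7]=[CH:9]/[C:6](=[CH2:5])c1ccccn1` is an open chain whose only ring is the pyridine. Its diene runs from C5 through C6 and C9 to C7. C5 is a methylene end with two hydrogens; C6 has no hydrogen and carries the pyridine ring; C9 and C7 have one hydrogen each, and the double bond between them is drawn trans. From C7 the chain continues through a methylene, the ether oxygen and another methylene to C1. C1 has one hydrogen and is double-bonded to C2, a further methylene end.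

What is the molecule on the right? `C1=C(c2ccccn2)CC[C@H]2COC[C@@H]12` holds two rings beside the pyridine: a cyclohexene fused to a tetrahydrofuran.

Which bonds are new, and what becomes of the double bonds? C7-C1 forms and closes the tetrahydrofuran. C5-C2 forms and completes the cyclohexene. C6-C5 drops to a single bond, C1-C2 drops to a single bond and C7-C9 drops to a single bond, while C9-C6 rises to a double bond.

What do the reacting carbons carry on the right? C7 and C1 are the ring-fusion atoms, and both are stereocentres as drawn, each with one hydrogen. C5 and C2 are neighbouring ring methylenes.

One set of geometries, optimised at B3LYP-D3(BJ)/def2-SVP, serves both levels; the energies are electronic, in the gas phase; each reaction energy is taken between the reactant and the product, each at its lowest located minimum.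

From M06-2X/def2-TZVP to ωB97M-V/def2-TZVP this step's reaction energy goes from -40.7 kcal/mol to -43.5 kcal/mol; that is a shift of -2.8 kcal/mol.

For this class (360 counted steps), shifts run from -4.0 kcal/mol to -2.5 kcal/mol in eight cases of ten, with a median of -3.2 kcal/mol; this step is among those counted and lies inside that span.

With a further step of this class in hand, its reaction energy at M06-2X/def2-TZVP less 3.2 kcal/mol stands for the one at ωB97M-V/def2-TZVP, allowing 0.8 kcal/mol, as far as that span reaches from the median; such a margin covers the move from one level to the other and says nothing of the error left at the second.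

This step by the rule: -40.7 kcal/mol less 3.2 kcal/mol comes to -43.9 kcal/mol; the value computed at ωB97M-V/def2-TZVP is -43.5 kcal/mol, a gap of 0.4 kcal/mol, inside the margin.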